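How much does the barrier of a step like this depend on the kind of calculation, and what do I allow for on the next one of its sort?

Start with what sits around the reacting atoms in `C[CH2:2][CH2:4][N:9]=[O:3]>>C[CH2:2][N+:9]([O-:3])=[CH2:4]`: C4 is a methylene group bonded to N9, the nitrogen of the nitroso group, and C2 is the neighbouring methylene group, which carries the terminal methyl group. The steps classed with this one are steps that start from one molecule, taken from a public data set and computed anew; they share one pattern of bonds with it: a carbon-nitrogen bond forms, a carbon-carbon bond breaks, a carbon-nitrogen single bond becomes a double bond and a nitrogen-oxygen double bond becomes a single bond. The sorting looks at the changing bonds and at which of them share an atom, at nothing beyond in the molecule; the members hold up to 9 non-hydrogen atoms.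

The reactant is a nitroso compound with a straight propyl chain, and O3 is bonded to N9 alone. In the step, C2 carries its methyl group from C4 across to N9: the C4-C2 bond breaks and the C2-N9 bond forms. The N9-O3 bond drops to a single bond, and the C4-N9 bond rises to a double bond. At the saddle point C2, C4 and N9 form a three-membered ring, and O3 lies outside it. What is new in the product, a nitrone, is an ethyl group on N9, which bears a formal positive charge, while O3 bears a formal negative charge and C4 is a terminal methylene group.

On geometries from B3LYP-D3(BJ)/def2-SVP throughout: electronic energies in the gas phase, with barriers from the minimum at the reactant end of the path. From B3LYP-D3(BJ)/def2-SVP to ωB97M-V/def2-TZVP this step's barrier goes from 55.8 kcal/mol to 60.5 kcal/mol: by +4.7 kcal/mol. Its class, 33 steps computed alike, has a median of +4.0 kcal/mol for that change, with eight of ten from +2.6 kcal/mol to +5.7 kcal/mol: this step lies inside that span. Take the barrier at B3LYP-D3(BJ)/def2-SVP of a next step computed alike and add the median of its class; the barrier at ωB97M-V/def2-TZVP should lie within 1.7 kcal/mol of that: it held in eight of ten or more of these steps. With nothing added this step's barriers at B3LYP-D3(BJ)/def2-SVP and at ωB97M-V/def2-TZVP lie 4.7 kcal/mol apart; adding the median gives 59.8 kcal/mol and leaves 0.7 kcal/mol: within the allowance. This step is itself among the 33 steps counted.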